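What sits on the reacting atoms? In `CC[C:1]1=[C:7](C#N)[C@@H:3]2O[C@H:6]1[CH:2]=[CH:8]2` an ethyl group sits on C1 and a cyano group on C7, and these two carbons share a double bond. C3 and C6 each carry one hydrogen and a bond to the oxygen atom. Next to them stand C8 and C2, which each carry one hydrogen and share the other double bond of the molecule.

How are these atoms linked? Three bridges join C3 and C6: the oxygen atom alone, the pair C7 and C1, and the pair C8 and C2. C7 is bonded to C3 and C1 to C6; on the other bridge, C8 is bonded to C3 and C2 to C6. Each of the two carbon bridges closes a five-membered ring with the oxygen bridge.

What does the step do to this skeleton? The reaction as drawn is `CC[C:1]1=[C:7](C#N)[C@@H:3]2O[C@H:6]1[CH:2]=[CH:8]2>>CC[C:1]#[C:7]C#N.o1[cH:3][cH:8][cH:2][cH:6]1`.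

As drawn, from left to right, this step is a retro-Diels-Alder loss of an alkyne from a 7-oxanorbornadiene to a furan.

Which bonds go? Two bonds break, C3-C7 and C6-C1, and no bond forms between atoms that were apart. The pair C1 and C7 leaves as the alkyne `CC[C:1]#[C:7]C#N`, with the ethyl group still on C1 and the cyano group still on C7. The oxygen atom keeps its bonds to C3 and C6, and with C8 and C2 these atoms make up the five-membered ring of the furan `c1ccoc1`.

What happens to the bonds that stay? C1-C7, double in the reactant, is triple in the alkyne. C3-C8 and C2-C6 rise to double bonds. C8-C2 drops to a single bond.

Are the two breaking bonds alike as drawn? They are different bonds. C3-C7 ends on the carbon that bears the cyano group, and C6-C1 ends on the carbon that bears the ethyl group. At their other ends, C3 and C6 bear the same atoms: one hydrogen, the oxygen atom and a carbon of the bridge that stays.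

Where do the groups end up? Both leave with the alkyne, and the furan keeps four hydrogens and no other group.

How far a bond has come means the share that it has made of its change in Wiberg bond order between the path's two ends; energies are electronic, at B3LYP-D3(BJ)/def2-SVP, in the gas phase, counted from the minimum at the reactant end of the path.

31.5 kcal/mol is the barrier, +6.8 kcal/mol the reaction energy.

The saddle point has C3-C7 at 2.33 Å (bond order 0.29) and C6-C1 at 1.99 Å (bond order 0.47).

On the mean the two breaking bonds have come 60% of their way at the saddle point; the 224 steps of its class computed alike show a median of 60%, eight of ten between 59% and 63%: this step lies at that median.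

Cut in two at their median reaction energy, +11.2 kcal/mol, these steps stand so: the less uphill half has its saddle points at a median of 60%, the other half at 61%: within a point of each other: in this class the two halves do not part; this step is of the less uphill half.

Beside two other classes computed alike, from the most downhill on, each with its median reaction energy and the median of how far the bonds have come at its saddle points: 376 steps of the kind a retro-Diels-Alder loss of dinitrogen from the bicyclic adduct of an azine and an alkene: -35.3 kcal/mol, 39%; 101 steps of the kind a ring closure of an N-acyl nitrile imine to a 1,3,4-oxadiazole: -31.7 kcal/mol, 16%; this step's own class, 224 steps: +11.2 kcal/mol, 60%.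

Eight of ten or more of the steps of this step's class keep within 3 points of its median; allow for as much on a next step of the class. On the same geometries the more reliable ωB97M-V/def2-TZVP gives this step a barrier of 39.1 kcal/mol and a reaction energy of +12.3 kcal/mol. At ωB97M-V/def2-TZVP the median reaction energy for this step's class would be about +14 kcal/mol in place of +11.2 kcal/mol. At ωB97M-V/def2-TZVP the median reaction energy for the ring closure of an N-acyl nitrile imine to a 1,3,4-oxadiazole would be about -41 kcal/mol in place of -31.7 kcal/mol.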